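Which bonds have to be made and broken in `C[C:5](=[CH2:3])[C:7](c1cccc([N+](=O)[O-])c1)=[N+:2]=[N-:1]>>C[C:5]1=[C:7](c2cccc([N+](=O)[O-])c2)[N:2]=[N:1][CH2:3]1`?

The step drawn here, read from left to right, is a 1,5-electrocyclisation of a vinyldiazo compound to a 3H-pyrazole.

The one new bond is C3-N1, between the terminal nitrogen of the diazo group and the methylene end of the alkene. No pair of bonded atoms comes apart: C3-C5 and C7-N2 drop to single bonds, and C5-C7 rises to a double bond.

What sits at the reacting atoms in the reactant? C7 is the diazo carbon. It bears N2, which carries the formal positive charge and is bonded in turn to N1, which carries the formal negative charge. C7 also bears a phenyl ring with a nitro group meta to the point of attachment. C5 bears a methyl group, and C3 bears two hydrogens and nothing else. The atoms C3, C5, C7, N2 and N1 form an open chain of five, with C3 and N1 as its ends.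

What is new in the product? The molecule `C[C:5]1=[C:7](c2cccc([N+](=O)[O-])c2)[N:2]=[N:1][CH2:3]1` holds a five-membered ring of three carbons and two nitrogens. The formal charges on N1 and N2 are gone, and C3, with its two hydrogens, is the saturated carbon of the ring, bonded to N1 and C5.

Geometries from B3LYP-D3(BJ)/def2-SVP; on them electronic energies in the gas phase, barriers from the reactant at its lowest located minimum.

At B3LYP/def2-SVP this step's barrier is 23.7 kcal/mol, at B3LYP-D3(BJ)/def2-SVP 23.4 kcal/mol: a move by -0.3 kcal/mol.

In its class 99 steps are computed alike, median move -0.3 kcal/mol; eight of ten are found in the span from -0.7 kcal/mol to 0.0 kcal/mol: this step lies inside that span.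

The class's median move, -0.3 kcal/mol, is slight, and the allowance is what counts; on a next step computed alike the B3LYP/def2-SVP barrier and the class's median together estimate the barrier that B3LYP-D3(BJ)/def2-SVP would give, allowance 0.4 kcal/mol: it held in eight of ten or more of these steps.

With nothing added this step's barriers at B3LYP/def2-SVP and at B3LYP-D3(BJ)/def2-SVP lie 0.3 kcal/mol apart; after the median is added the sum, 23.4 kcal/mol, stands 0.0 kcal/mol away, within the allowance.

This step belongs to the 99 steps counted.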